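Which bonds are made and lost in the step `COC(=O)[c:5]1[cH:1][cH:3]oc(=O)[cH:2]1.CC(=O)[C:8]#[CH:7]>>COC(=O)[C:5]1=[CH:1][C@H:3]2OC(=O)[C@@H:2]1[C:8](C(C)=O)=[CH:7]2`, and what does the calculation give for this step and for a further step of its class?

As drawn, from left to right, this step is a Diels-Alder reaction of a 2-pyrone with an alkyne.

Two bonds have to be made: C2-C8 forms and C3-C7 forms, each joining a ring carbon of one molecule to an alkyne carbon of the other. No pair of bonded atoms comes apart in the drawing. What is lost is bond multiplicity: C2-C5 drops to a single bond, C1-C3 drops to a single bond, and C8-C7 goes from a triple bond to a double bond, while C5-C1 rises to a double bond.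

The pyrone `COC(=O)[c:5]1[cH:1][cH:3]oc(=O)[cH:2]1` is a six-membered lactone ring that carries a methyl ester group. In it, C3 is the carbon bonded to the ring oxygen and C2 the carbon bonded to the lactone carbonyl carbon. C1, C2 and C3 each bear one hydrogen, and C5 bears the methyl ester group. The partner `CC(=O)[C:8]#[CH:7]` is a terminal alkyne: C7 bears one hydrogen and C8 bears an acetyl group. The acetyl-bearing carbon therefore bonds to C2, and the hydrogen-bearing alkyne carbon to C3.

The one product, `COC(=O)[C:5]1=[CH:1][C@@H:3]2[CH:7]=[C:8](C(C)=O)[C@H:2]1C(=O)O2`, is a bicyclic lactone. C2 and C3 are its bridgeheads, each with one hydrogen and each drawn as a stereocentre. Three bridges of two atoms link them: C5 with C1, C8 with C7, and the lactone carbonyl carbon with the ring oxygen.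

The comparison is of electronic energies in the gas phase; a reaction energy is the difference between the separate, relaxed molecules of the two sides; both levels are run on one set of geometries, from B3LYP-D3(BJ)/def2-SVP.

For this step the calculation gives a reaction energy of -43.8 kcal/mol at B3LYP-D3(BJ)/def2-SVP and of -36.6 kcal/mol at B3LYP-D3(BJ)/def2-TZVP: a shift of +7.2 kcal/mol.

For this class (389 counted steps), shifts run from +6.3 kcal/mol to +8.0 kcal/mol in eight cases of ten, with a median of +7.0 kcal/mol; this step, one of those counted, lies inside that span.

For a further step in this class, add 7.0 kcal/mol to its reaction energy at B3LYP-D3(BJ)/def2-SVP to estimate the one at B3LYP-D3(BJ)/def2-TZVP; the margin is 1.0 kcal/mol (how far the span above reaches from its median); what the margin covers is the shift's spread among the counted steps, not the error of either level.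

Applied to this step, the rule turns -43.8 kcal/mol into -36.8 kcal/mol (plus 7.0 kcal/mol), against -36.6 kcal/mol at B3LYP-D3(BJ)/def2-TZVP, 0.2 kcal/mol away, inside the margin. This step's reaction energy is better taken from ωB97M-V/def2-TZVP, which on the same geometries gives -45.0 kcal/mol.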